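The diene `F[C:5]([CH:4]=[CH2:8])=[CH2:6]` carries a fluorine on C5, one of its two inner carbons. C6 is the methylene end beside C5, and C8 is the methylene end beyond C4. The imine `C/[N:3]=[CH:1]/C1CC1` has a cyclopropyl group on C1 and a methyl group on N3.

Which end of the diene meets C1? There are two answers. One joins C6 to C1 and C8 to N3, and goes by the name meta: `F[C:5]([CH:4]=[CH2:8])=[CH2:6].C/[N:3]=[CH:1]/C1CC1>>C[N:3]1[CH2:8][CH:4]=[C:5](F)[CH2:6][C@H:1]1C1CC1`. The other joins C8 to C1 and C6 to N3, and goes by the name para: `F[C:5]([CH:4]=[CH2:8])=[CH2:6].C/[N:3]=[CH:1]/C1CC1>>C[N:3]1[CH2:6][C:5](F)=[CH:4][CH2:8][C@H:1]1C1CC1`. Each arrangement comes as exo and as endo, which makes four paths: exo meta, endo meta, endo para and exo para. On all four the reacting atoms form a ring of six atoms at the transition state. On all four C4-C5 rises to a double bond, while C5-C6, C4-C8 and C1-N3 each drop to a single bond.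

What would one expect from these structures? The forecaster reasoned that the fluorine on C5 would give lone-pair density to the diene and, mistakenly, that this would make C8 the more nucleophilic end, when such donation in fact enriches C6. The forecaster expected that the carbon-carbon bond would form first and that C8 would pair with the electron-poor C1. From that mistaken premise about C8, the forecaster thought that the meta pairing would waste the polarisation of both partners. The forecaster expected that both para paths would lie below both meta paths. The forecaster judged that an endo approach would gain nothing from the saturated cyclopropyl group. The forecaster expected that each exo path would lie below its endo partner.

Here the level is ωB97M-V/def2-TZVP//B3LYP-D3(BJ)/def2-SVP in the gas phase, energies are told in electronic energy and a barrier is measured from the separated molecules, save where something else is named. The four barriers: the blind forecast that the barriers would rise in the order the exo para path, the endo para path, the exo meta path and the endo meta path does not hold: in rising order of the barrier in electronic energy above the separated molecules at ωB97M-V/def2-TZVP//B3LYP-D3(BJ)/def2-SVP in the gas phase: the exo meta path, 23.5 kcal/mol; the endo meta path, 26.0 kcal/mol; the exo para path, 27.9 kcal/mol; the endo para path, 31.2 kcal/mol.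

How far have the bonds come at each transition state? The bond orders are of Wiberg's kind, in the IAO basis, at B3LYP-D3(BJ)/def2-SVP.

On the exo meta path the bonds that form are C6-C1 and C8-N3. C6-C1 has covered 19% of the way to its product bond order at the transition state of the exo meta path, and C8-N3 has covered 56% of the way to its product bond order. At the transition state of the exo meta path, C6-C1 is less advanced than C8-N3. On average the two forming bonds stand at 38% of their change in bond order at the transition state of the exo meta path, and the transition state of the exo meta path is early.

The endo meta path forms the same two bonds. C6-C1 has covered 34% of the way to its product bond order at the transition state of the endo meta path, and C8-N3 has covered 49% of the way to its product bond order. On average the two forming bonds stand at 41% of their change in bond order, and the transition state of the endo meta path is central.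

Now the para arrangement, where the bonds that form are C8-C1 and C6-N3. C8-C1 has covered 24% of the way to its product bond order at the transition state of the exo para path, and C6-N3 has covered 55% of the way to its product bond order. At the transition state of the exo para path, C6-N3 is further along than C8-C1. On average the two forming bonds stand at 39% of their change in bond order at the transition state of the exo para path, and the transition state of the exo para path is early.

The endo para path forms this pair as well. C8-C1 has covered 40% of the way to its product bond order at the transition state of the endo para path, and C6-N3 has covered 45% of the way to its product bond order. On average the two forming bonds stand at 42% of their change in bond order, and the transition state of the endo para path is central. The forecast that the carbon-carbon bond would form first does not hold: by these bond orders it leads on none of the paths.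

What separates exo from endo in the meta arrangement? The barrier in electronic energy above the separated molecules at ωB97M-V/def2-TZVP//B3LYP-D3(BJ)/def2-SVP in the gas phase of the endo meta path lies 2.5 kcal/mol above that of the exo meta path. The exo meta path is favoured over the endo meta path, of the paths computed.

How do the para paths stand against the exo meta path? The barrier in electronic energy above the separated molecules at ωB97M-V/def2-TZVP//B3LYP-D3(BJ)/def2-SVP in the gas phase of the exo para path lies 4.4 kcal/mol above that of the exo meta path. The barrier in electronic energy above the separated molecules at ωB97M-V/def2-TZVP//B3LYP-D3(BJ)/def2-SVP in the gas phase of the endo para path lies 7.7 kcal/mol above that of the exo meta path. The series as a whole spans a range of 7.7 kcal/mol between the lowest and the highest value of the barrier in electronic energy above the separated molecules at ωB97M-V/def2-TZVP//B3LYP-D3(BJ)/def2-SVP in the gas phase in the series.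

How evenly do the two forming bonds share the change on each path? In rising order of the synchronicity at the transition state: the exo meta path, 0.51; the exo para path, 0.60; the endo meta path, 0.81; the endo para path, 0.93.

What of the products? The meta arrangement gives `CN1CC=C(F)C[C@H]1C1CC1` and the para arrangement gives `CN1CC(F)=CC[C@H]1C1CC1`. Both are six-membered rings with the fluorine on a ring double bond. In rising order of the reaction energy in electronic energy between the separate, relaxed molecules of the two sides at ωB97M-V/def2-TZVP//B3LYP-D3(BJ)/def2-SVP in the gas phase: the endo meta path, -33.0 kcal/mol, and the exo meta path, -33.0 kcal/mol, and the endo para path, -32.1 kcal/mol, and the exo para path, -32.1 kcal/mol, about the same.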